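In `C/[C:5](=[CH:2]/[CH:7]=[N:8]/C(F)F)[O:9][SiH:6](C)C>>C[C:5](/[CH:2]=[CH:7]\[N:8](C(F)F)[SiH:6](C)C)=[O:9]`, a dimethylsilyl group sits on O9, a methyl group on the neighbouring C5, and a difluoromethyl group on N8.

The step drawn here, read from left to right, is a 1,5-shift of a silyl group from oxygen to nitrogen.

What is the molecule on the left? It is a silyl enol ether and an imine in one open chain. The double bonds C2-C5 and N8-C7 are linked through the single bond C7-C2, and Si6 is bonded to O9. The five atoms O9, C5, C2, C7 and N8 run in a row between the two ends of the chain.

What is the molecule on the right? It is a methyl ketone and an enamine in one open chain. C5 and O9 now form a carbonyl group, and Si6 is bonded to N8, which has three single bonds. The double bond C7-C2 is drawn with C5 and N8 cis to each other.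

Which bonds are new, and which are gone? One bond forms, N8-Si6, and one breaks, O9-Si6.

What happens to the bonds of the chain between them? C5-O9 rises to a double bond, and C7-C2 rises to a double bond. C2-C5 drops to a single bond, and N8-C7 drops to a single bond.

Does either side carry a formal charge? Neither does: both molecules are drawn neutral.

Everything here is at B3LYP-D3(BJ)/def2-SVP in the gas phase, the geometries and harmonic frequencies too; the class is one in which one molecule becomes another; for both reaction energies the reactant side's energy is taken off the product side's: a difference between the reactant and the product, each at its lowest located minimum; free energies are for ideal gases at 298.15 K, each species at 1 atm. The electronic reaction energy of this step, -0.8 kcal/mol, becomes -0.5 kcal/mol in free energy: the correction amounts to +0.3 kcal/mol. This correction is made of +0.4 kcal/mol in zero-point energy and thermal enthalpy and -0.1 kcal/mol in the entropy term. Whatever the class, over 14,077 computed steps in which one molecule becomes another, the largest with 26 non-hydrogen atoms, the middle one of the corrections is 0.0 kcal/mol; four in five stay between -1.7 kcal/mol and +2.8 kcal/mol; where no class is known, nothing is added to the electronic reaction energy; keep a margin of 2.8 kcal/mol. In this one class 66 steps are counted: median correction +1.4 kcal/mol, four fifths of them between +0.3 kcal/mol and +2.5 kcal/mol; the step told here stands at the lower end of that range. With the class known, add 1.4 kcal/mol to a further step's electronic reaction energy to get the one in free energy, with a margin of 1.1 kcal/mol, as far as that range reaches from the median; neither margin says how accurate a reaction energy is at this level: each measures the spread of the correction. This step by the coarser rule: -0.8 kcal/mol unchanged, against -0.5 kcal/mol from the calculation, a gap of 0.3 kcal/mol, inside that rule's margin of 2.8 kcal/mol. The class's rule yields -0.8 kcal/mol plus 1.4 kcal/mol, that is 0.6 kcal/mol, and leaves 1.1 kcal/mol to the computed -0.5 kcal/mol: inside the class's margin of 1.1 kcal/mol; of the two the rule by the count of molecules lands nearer.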